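Let me start with the structures as drawn. The diene is `[CH2:5]=[CH:7]/[CH:2]=[CH:3]/Cl`. Chlorine sits on its end carbon C3, and its other end, C5, is a methylene. The alkene partner is `C=CC=O` in one member and `C=CC(N)=O` in the other. Here is the formyl step with its labels: `Cl/[CH:3]=[CH:2]/[CH:7]=[CH2:5].O=C[CH:8]=[CH2:4]>>O=C[C@H:8]1[CH2:5][CH:7]=[CH:2][C@H:3](Cl)[CH2:4]1`. I read two new bonds, C5-C8 and C3-C4, and they close a ring of six atoms. C7-C2 rises to a double bond. C5-C7, C2-C3 and C8-C4 each drop to a single bond.

What varies is the group on C8: formyl in one member, carbamoyl in the other. C8 is a reacting atom. It takes the new bond to C5, and the group sits right on it. The chlorine stays on C3, at the far end of the diene.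

What should this change do? The forecaster reasoned that the barrier would depend on how electron-poor the alkene was. It thought an aldehyde group would withdraw strongly, with nothing on its carbonyl carbon pushing density back. It expected the nitrogen lone pair of the carbamoyl group to feed into the carbonyl and leave the alkene less activated. The forecaster concluded that the formyl member should have the lower barrier, by a clear gap.

Now I need energies. What follows is electronic energy at ωB97M-V/def2-TZVP on geometries from B3LYP-D3(BJ)/def2-SVP in the gas phase wherever nothing else is named, with each barrier counted from the separated molecules. On the order of the two members, the blind forecast that the formyl member would have the lower barrier does not hold: the barrier in electronic energy above the separated molecules at ωB97M-V/def2-TZVP//B3LYP-D3(BJ)/def2-SVP in the gas phase for the formyl member, 18.2 kcal/mol, is higher than that for the carbamoyl member, 17.1 kcal/mol. The blind forecast of 2.0 kcal/mol for the gap by which the formyl member would lie below the other, both barriers taken in electronic energy above the separated molecules at ωB97M-V/def2-TZVP//B3LYP-D3(BJ)/def2-SVP in the gas phase, came out 3.1 kcal/mol too large. Going from the formyl group to the carbamoyl group on C8, the barrier in electronic energy above the separated molecules at ωB97M-V/def2-TZVP//B3LYP-D3(BJ)/def2-SVP in the gas phase of the carbamoyl member lies 1.1 kcal/mol below that of the formyl member.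

I turn to the transition states. Both are exo, with the carbonyl group s-cis to the C8-C4 double bond and the reacting atoms in a ring of six. By bond order is meant the Wiberg bond order in the IAO basis, at B3LYP-D3(BJ)/def2-SVP. Where on the path do they stand? The transition state is early in both members.

The group stands on C8. I ask about C5-C8 now, and then about C3-C4. The two members are about the same in the mean share of their change in bond order that the two forming bonds have made, the share of its change in bond order that C5-C8 has made and the share of its change in bond order that C3-C4 has made, all at the transition state. Inside the formyl member, at the transition state of the formyl member, C3-C4 is further along than C5-C8.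

How evenly do the bonds change? The synchronicity at the transition state of the formyl member, 0.77, is smaller than that at the transition state of the carbamoyl member, 0.87.

Where does the step end? It ends in `O=C[C@H]1CC=C[C@H](Cl)C1` for one member and `NC(=O)[C@H]1CC=C[C@H](Cl)C1` for the other. Across the whole step, the reaction energy in electronic energy between the separate, relaxed molecules of the two sides at ωB97M-V/def2-TZVP//B3LYP-D3(BJ)/def2-SVP in the gas phase for the formyl member, -47.1 kcal/mol, is higher than that for the carbamoyl member, -49.2 kcal/mol.

One last look at the two barriers. The barrier in electronic energy above the separated molecules at B3LYP-D3(BJ)/def2-SVP in the gas phase for the formyl member, 11.2 kcal/mol, and that for the carbamoyl member, 10.7 kcal/mol, are about the same.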